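How far along its path does the saddle point lie when this ketone closes to a ring, and does that go with others of its kind?

Start with the drawing, `O=[N+]([O-])c1cccc([C:6](/[CH:2]=[CH:5]\[CH:9]=[CH2:4])=[O:1])c1>>O=[N+]([O-])c1cccc([C:6]2=[CH:2][CH:5]=[CH:9][CH2:4][O:1]2)c1`, and read the groups at the reacting atoms one by one. The reactant, `[CH2:4]=[CH:9]/[CH:5]=[CH:2]\[C:6](=[O:1])c1cccc([N+](=O)[O-])c1`, is a conjugated dienone. C6 is the ketone carbon: it carries the carbonyl oxygen O1, a benzene ring and the chain that begins at C2. That benzene ring bears a nitro group, meta to the ring carbon joined to C6. Along the chain, C2, C5 and C9 each carry one hydrogen and no substituent, and C2 stands next to the ketone carbon. C4 is an unsubstituted methylene end with two hydrogens. The chain holds two double bonds, C5-C2 and C4-C9, and C5-C2 is drawn cis, with C6 and C9 on the same side of it. Counting the carbonyl as well, three double bonds alternate along a run of six atoms: O1, C6, C2, C5, C9 and C4. So O1 and C4 are the two ends of that run.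

The step drawn here, read from left to right, is a 6 pi electrocyclic ring closure.

What has to change between the two structures? The two ends of the run meet: C4-O1 forms, and that is the one new bond of the step. Then the bonds along the run change their order. C6-O1 drops to a single bond, C5-C2 drops to a single bond, and C4-C9 drops to a single bond. C2-C6 rises to a double bond, and C9-C5 rises to a double bond. The product, `O=[N+]([O-])c1cccc([C:6]2=[CH:2][CH:5]=[CH:9][CH2:4][O:1]2)c1`, is a six-membered ring with one oxygen atom in it, O1. Its ring holds two double bonds. C6 now sits between O1 and C2 and still carries the benzene ring with its nitro group, and C4 is a ring methylene group joined to O1 and C9.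

Energies are electronic, at B3LYP-D3(BJ)/def2-SVP in the gas phase, counted from the minimum at the reactant end of the path; how far a bond has come means the share made of its change in Wiberg bond order between the path's two ends. 16.7 kcal/mol up to the saddle point, -6.0 kcal/mol from end to end of the path. The saddle point has C4-O1 at 1.98 Å (bond order 0.38). The 174 steps of its class, computed alike, have a median of 40% for how far the forming bond has come at the saddle point, and eight of ten lie between 37% and 41%; here it is 37%: this step lies at the lower edge of that span, within a point of its end. Halved at the median of their reaction energies, -22.7 kcal/mol, these steps show a median of 41% at the saddle points of the more downhill half and of 39% in the other half: 2 points apart, the more downhill half the further along, but step by step the tie is weak (a correlation of -0.45 between reaction energy and progress; short of -0.50): in this class the two halves do not part clearly; this step is of the less downhill half. Three classes, computed alike and ordered by their median reaction energies, each with that median and, behind it, the median of how far the bonds have come at its saddle points: a 1,3-dipolar cycloaddition of a nitrile oxide to an alkene, 1,461 steps: -34.6 kcal/mol, 26%; this step's class, 174 steps: -22.7 kcal/mol, 40%; a loss of dinitrogen from a 2,5-disubstituted tetrazole to a nitrile imine, 74 steps: +20.4 kcal/mol, 68%. Within 3 points of the median of this step's class: there lie eight of ten or more of its steps, and so much a next step of the class has to allow for. At the more reliable ωB97M-V/def2-TZVP the median reaction energy for the 1,3-dipolar cycloaddition of a nitrile oxide to an alkene would be about -45 kcal/mol in place of -34.6 kcal/mol.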